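In `CCC[C:3]#[N+:7][S-:8].c1cc([CH:4]=[CH2:5])cs1>>CCC[C:3]1=[N:7][S:8][CH2:5][C@@H:4]1c1ccsc1` two bonds have to be made, C3-C4 and S8-C5. As drawn, from left to right, this step is a 1,3-dipolar cycloaddition of a nitrile sulfide to an alkene. One molecule, `CCC[C:3]#[N+:7][S-:8]`, is the nitrile sulfide: C3 is triple-bonded to N7, N7 bears the formal plus charge, and S8, at the end of the chain, bears the formal minus charge. A propyl group sits on C3 and stays there throughout. The other molecule, `[CH2:5]=[CH:4]c1ccsc1`, is the alkene, with C4 and C5 sharing the double bond. C5 is a bare methylene end with two hydrogens, while C4 carries one hydrogen and a thiophene ring, attached through a ring carbon that is one atom removed from the ring sulfur. That ring sulfur is a different atom from S8 and takes no part in any bond change as drawn. The pairing as drawn puts the nitrile carbon C3 on the substituted alkene carbon C4, and the sulfur end S8 on the methylene end C5. Nothing breaks outright: C3-N7 drops to a double bond and C4-C5 drops to a single bond. The product, `CCC[C:3]1=[N:7][S:8][CH2:5][C@@H:4]1c1ccsc1`, has a new five-membered ring made of C3, N7, S8, C5 and C4, and it carries no formal charges. C3 bears the propyl group and the double bond to N7. C4 bears the thiophene ring and one hydrogen and is a stereocentre, drawn as one configuration. C5 is now a ring methylene joined to S8. On geometries from B3LYP-D3(BJ)/def2-SVP throughout: electronic energies in the gas phase, with barriers from the complex of the two partners. The two molecules first bind to a complex that lies 11.7 kcal/mol below them at B3LYP-D3(BJ)/def2-SVP; from the separated molecules the saddle point stands at 1.1 kcal/mol: the barriers here count from the complex, where the climb starts. The depth of the complex is no sharp number here: in a double-zeta basis close partners borrow each other's basis functions, and that lowers both the complex and the transition state by a few kcal/mol against the separated molecules. +0.7 kcal/mol: by so much this step's barrier moves from B3LYP-D3(BJ)/def2-SVP, 12.8 kcal/mol, to B3LYP-D3(BJ)/def2-TZVP, 13.5 kcal/mol. The class's own record, 667 steps computed alike: a median move of +0.7 kcal/mol, eight of ten from +0.1 kcal/mol to +1.1 kcal/mol: this step lies inside that span. Add the class's median to a barrier at B3LYP-D3(BJ)/def2-SVP: in eight of ten or more of these steps the sum lay within 0.6 kcal/mol of the barrier at B3LYP-D3(BJ)/def2-TZVP; on a next step of the class allow for as much. For this step too the sum came within the allowance: 13.5 kcal/mol, 0.0 kcal/mol from its barrier at B3LYP-D3(BJ)/def2-TZVP; without the median added the miss is 0.7 kcal/mol; this step is itself among the 667 steps counted.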